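A: Here is the step: `C[CH:8](C)[C:2](C)(N)[CH2:7][OH:9]>>C[CH:8](C)[CH2:7][C:2](C)(N)[OH:9]`. On seeing the structures, the forecaster thought of a double shift across the central carbon-carbon link, with two groups trading places. C2-C8 breaks and C8-C7 forms, while C7-O9 breaks and C2-O9 forms.

B: What did it make of the saddle point?

A: The forecaster pictured both migrating groups bridging the two carbons at once, in a ring of four reacting atoms. It reasoned that such an arrangement would be costly. The forecaster thought the amino and methyl groups on C2 might help as the alkyl group departs. It reasoned that oxygen could bridge tolerably through its lone pairs, but that a carbon group would bridge poorly. For a neutral molecule it expected a very high barrier.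

B: And the position along the path?

A: The forecaster judged the two ends to be close in stability, and it reasoned that a symmetric exchange should put the transition state near the middle. Both breaking bonds were expected to be stretched but still partly intact.

B: Then to the optimised geometry. Where does the breaking carbon-carbon bond start, and where does it stand at the saddle point?

A: The optimised structures have C2-C8 at 1.56 Å at the reactant end of the path and C2-C8 at 2.36 Å at the transition state. On that distance, the forecast of 2.15 Å for C2-C8 is 0.21 Å shorter than the calculated value.

B: The carbon-oxygen bond next.

A: It goes from C7-O9 at 1.40 Å at the reactant end of the path to C7-O9 at 1.98 Å at the transition state. The forecast of 1.95 Å for C7-O9 is 0.03 Å shorter than the calculated value and counts as a hit.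

B: What about the two new contacts?

A: The saddle point shows C8-C7 at 2.12 Å and C2-O9 at 2.34 Å. It carries a single imaginary frequency of 776i cm-1.

B: How far have the four bonds come? I need the convention before you answer.

A: For what follows, bond orders are Wiberg bond orders in the IAO basis and charges are IAO charges, at B3LYP-D3(BJ)/def2-SVP. For the breaking pair, C2-C8 has made 79% of its change in bond order at the transition state, and C7-O9 has made 67% of its change in bond order. For the forming pair, C8-C7 has made 40% of its change in bond order, and C2-O9 has made 10% of its change in bond order.

B: And over all four?

A: In the calculation, on average the four forming and breaking bonds stand at 49% of their change in bond order. As to where the saddle point lies, the blind forecast that the transition state would be central holds: this is a central transition state.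

B: Does the oxygen take up charge on the way?

A: Its charge goes from -0.55 e on O9 at the reactant end of the path to -0.82 e on O9 at the transition state. For the carbon it is heading to, the values are 0.13 e on C2 at the reactant end of the path and 0.29 e on C2 at the transition state.

B: Now the energies. State the convention.

A: Throughout, unless something else is named, an energy here is an electronic energy at ωB97M-V/def2-TZVP on geometries from B3LYP-D3(BJ)/def2-SVP in the gas phase, and a barrier is counted from the minimum at the reactant end of the path. Between the two ends the calculation finds a reaction energy in electronic energy between the minima at the two ends of the path at ωB97M-V/def2-TZVP//B3LYP-D3(BJ)/def2-SVP in the gas phase that comes to -6.6 kcal/mol. At this level, the step runs further downhill than the forecaster's guess of two ends close in stability suggested.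

B: How high is the climb at the other functionals?

A: One gives a barrier in electronic energy above the minimum at the reactant end of the path at B3LYP-D3(BJ)/def2-SVP in the gas phase that comes to 90.6 kcal/mol. Another gives a barrier in electronic energy above the minimum at the reactant end of the path at M06-2X/def2-TZVP//B3LYP-D3(BJ)/def2-SVP in the gas phase that comes to 94.7 kcal/mol.

B: And the one that counts for the comparison?

A: That is a barrier in electronic energy above the minimum at the reactant end of the path at ωB97M-V/def2-TZVP//B3LYP-D3(BJ)/def2-SVP in the gas phase that comes to 93.3 kcal/mol. Set against it, the blind forecast of 72.0 kcal/mol for the barrier in electronic energy above the minimum at the reactant end of the path at ωB97M-V/def2-TZVP//B3LYP-D3(BJ)/def2-SVP in the gas phase lies 21.3 kcal/mol under the calculated value.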